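What is the barrier of this step at two levels of theory, and what can I take from it for a next step of its kind?

Take the groups on the reacting atoms, which the drawing gives you directly: `Clc1ccc([CH:8]=[N+:9]=[N-:1])cc1.CC(=O)[C:3]#[CH:7]>>CC(=O)[C:3]1=[CH:7][C@@H:8](c2ccc(Cl)cc2)[N:9]=[N:1]1`. The step drawn here, read from left to right, is a 1,3-dipolar cycloaddition of a diazo compound to an alkyne.

In the diazo compound, C8 carries one hydrogen and a para-chlorophenyl ring, and a double bond joins it to N9. N9 bears the formal positive charge, and N1, at the end of the chain, bears the formal negative charge. The chlorine sits on the aromatic ring, so no reacting atom bears it.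

In the alkyne, a triple bond joins C3 and C7. C7 is the terminal carbon and carries one hydrogen. C3 carries an acetyl group, bonded to it through the carbonyl carbon. The carbonyl oxygen and the methyl group of that acetyl group are part of no bond that changes.

Now pair up the ends of the two molecules. C8-C7 forms, so the carbon with the aryl ring bonds to the terminal alkyne carbon. N1-C3 forms, so the terminal nitrogen bonds to the carbon with the acetyl group. At the saddle point the reacting atoms form a ring of five atoms. C8-N9 drops to a single bond, and C7-C3 drops to a double bond.

New in the product is the ring through C3, C7, C8, N9 and N1, with a double bond between the two nitrogens and a formal charge on neither. C8 is now a stereocentre holding the aryl ring and its hydrogen, and C3 holds the acetyl group beside N1.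

On geometries from B3LYP-D3(BJ)/def2-SVP throughout: electronic energies in the gas phase, with barriers from the separated molecules. At M06-2X/def2-TZVP this step's barrier is 12.8 kcal/mol, at ωB97M-V/def2-TZVP 11.1 kcal/mol: a move by -1.7 kcal/mol. For that change the class's median is -1.9 kcal/mol over 226 steps computed alike; eight of ten lie between -2.4 kcal/mol and -1.4 kcal/mol; this step lies inside that span. A next step of this class computed alike: its barrier at M06-2X/def2-TZVP plus the class's median, give or take 0.5 kcal/mol, is what to expect at ωB97M-V/def2-TZVP: it held in eight of ten or more of these steps. This step's own sum, 10.9 kcal/mol, misses its barrier at ωB97M-V/def2-TZVP by 0.2 kcal/mol: within the allowance.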